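In `C[N-:3][N+:4]#[C:1]c1ccc(F)cc1.C=[C:9]=[CH2:7]>>C=[C:9]1[N:3](C)[N:4]=[C:1](c2ccc(F)cc2)[CH2:7]1`, the bonds to be made are C1-C7 and N3-C9, and what must be given up is one unit of bond order in each of C1-N4 and C7-C9. The step drawn here, read from left to right, is a 1,3-dipolar cycloaddition of a nitrile imine to an alkene.

The nitrile imine `C[N-:3][N+:4]#[C:1]c1ccc(F)cc1` is built on a chain of three atoms, C1, N4 and N3, with formal charges drawn on the two nitrogens: N3 carries the negative charge and N4 the positive one. C1 is joined to N4 by a triple bond, and N4 is joined to N3 by a single bond. N3 bears a methyl group, and C1 bears a phenyl ring with a fluorine para to C1.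

The partner `C=[C:9]=[CH2:7]` is allene, three carbons in a row joined by two double bonds. C9 is the central carbon, C7 is one methylene end, and the other methylene end carries no label. C7-C9 is the double bond that reacts, and the double bond from C9 to the unlabelled methylene end is drawn on both sides of the reaction.

The two ends of the chain meet the two carbons of C7-C9: C1 bonds to the methylene end C7, and N3 bonds to the central carbon C9. At the saddle point the reacting atoms form a ring of five atoms. C7-C9 drops to a single bond, and C1-N4 is drawn as a double bond on the product side.

The product `C=[C:9]1[CH2:7][C:1](c2ccc(F)cc2)=[N:4][N:3]1C` holds a new five-membered ring of C1, C7, C9, N3 and N4, and the formal charges are gone. C1 now bears the fluorophenyl ring, N3 the methyl group, C9 the exocyclic methylene group, and C7 two hydrogens.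

Both barriers count from the separated molecules, at B3LYP-D3(BJ)/def2-SVP in the gas phase, with geometries and harmonic frequencies of that level; in this class two molecules meet at the saddle point. Vibrations keep half a quantum each even at absolute zero: the zero-point energy; its change on the way to the saddle point goes into the barrier. A correction of +1.3 kcal/mol leads from 4.6 kcal/mol in electronic energy to 5.9 kcal/mol with zero-point energy. Four in five of 176 counted reactions of the class show a correction from +0.8 kcal/mol to +1.6 kcal/mol, median +1.4 kcal/mol. A margin of 0.6 kcal/mol around the electronic barrier plus 1.4 kcal/mol took in at least four in five of these reactions: keep it for a further reaction. 4.6 kcal/mol plus 1.4 kcal/mol makes 6.0 kcal/mol; computed: 5.9 kcal/mol; the gap, 0.1 kcal/mol, lies inside the margin.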